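`c1cc(ccc1F)CNC(c1c(O)c([c:9]c(N(C(=O)C)C[CH:8]=[CH2:5])c1)O)=O`

The bonds to look at are C5-C9 and C5-C8, in this reaction: `c1cc(ccc1F)CNC(c1c(O)c([c:9]c(N(C(=O)C)C[CH:8]=[CH2:5])c1)O)=O>>c1(c(O)c(O)[c:9]2[CH2:5][CH:8]CN(C(=O)C)c2c1)C(NCc1ccc(F)cc1)=O`. C5-C9 forms, C5-C8 drops to a single bond, and nothing is drawn as breaking. As drawn, the step is a six-membered ring closure by an aryl radical onto an allyl group. C9 is the ring carbon that carries the radical centre in the reactant. On one side it has the carbon bearing the nitrogen, and on the other a carbon bearing a hydroxyl group. The next ring carbon has a second hydroxyl group, and the one beyond that has the amide group with its fluorobenzyl tail. The nitrogen also carries an acetyl group and the allyl group, whose terminal methylene is C5 and whose inner carbon is C8. Which of these two carbons bonds to C9 is settled by the drawing: it is C5. In the product, C8 carries the radical centre, and C5 is the methylene between C8 and C9. How far apart are C5 and C9 at the saddle, and how long is C5-C8 there? The optimised structure shows C5-C9 at 2.35 Å at the transition state, against C5-C9 measuring 1.51 Å at the product end. The other bond shows C5-C8 of length 1.32 Å at the start of the path, C5-C8 measuring 1.34 Å at the saddle point and C5-C8 measuring 1.49 Å at the end of the path. How high is the climb to that saddle point, and where does the step come out? As for the energies, gas-phase electronic energy is meant, measured from the reactant-side minimum. The origin of both energies and geometries is a neural network potential named OrbMol v2. The step has a 2.9 kcal/mol barrier. For the step as a whole, the calculation returns a reaction energy that comes to -41.4 kcal/mol between the minima at either end. The path was traced from one initial conformer. The potential was trained to match ωB97M-V in def2-TZVPD.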